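Notes to self, the azine step. Reactant end of the path: two partners, each with all its bonds as drawn. One is `C[c:3]1[n:5][cH:1][cH:7][n:2][n:9]1`, the other `O=[N+]([O-])/[CH:4]=[CH:10]/C1CC1`.

The first partner is a six-membered ring with three nitrogens, N5, N2 and N9. C3 carries the methyl group and sits between N5 and N9. N9 and N2 are neighbours. C7 and C1 each carry a hydrogen and are neighbours too, with C7 bonded to N2 and C1 bonded to N5. So C3 and C7 are opposite atoms of the ring. The second partner is an alkene: C4 carries the nitro group, C10 carries the cyclopropyl ring.

Written out in one line, the step is `C[c:3]1[n:5][cH:1][cH:7][n:2][n:9]1.O=[N+]([O-])/[CH:4]=[CH:10]/C1CC1>>C[C@@:3]12[N:5]=[CH:1][C@@H:7]([N:2]=[N:9]1)[C@@H:10](C1CC1)[C@@H:4]2[N+](=O)[O-]`. As drawn, from left to right, this step is a Diels-Alder reaction of an azine with an alkene.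

Reading the two sides against each other: two bonds form, C3-C4 and C7-C10, and nothing is drawn as breaking. In the product C3 and C7 are linked by three bridges of two atoms each: N5 and C1, N9 and N2, C4 and C10. C4-C10 drops to a single bond. N9-N2 and N5-C1 are the double bonds of the product, while C3-N5, C3-N9, N2-C7 and C1-C7 are drawn single there.

Conventions for these notes: what follows is electronic energy at B3LYP-D3(BJ)/def2-SVP in the gas phase wherever nothing else is named, with each barrier counted from the complex of the two partners. Also, the bond orders are of Wiberg's kind, in the IAO basis. The path has a single stage.

The atoms to look at are C3 and C4, and C7 and C10. 4% into the stretch of the path in which the bonds change, the electronic energy at B3LYP-D3(BJ)/def2-SVP in the gas phase stands at 12.1 kcal/mol above the complex of the two partners; C3-C4 is 2.62 Å long (bond order 0.05), C7-C10 is 2.57 Å long (0.06).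

Where does the transition state lie? The transition state comes at 55% of the stretch of the path in which the bonds change.

Back to C3-C4 and C7-C10 at that point. 55% into the stretch of the path in which the bonds change, the electronic energy at B3LYP-D3(BJ)/def2-SVP in the gas phase stands at 26.7 kcal/mol above the complex of the two partners; C3-C4 is 2.18 Å long (bond order 0.38), C7-C10 is 2.02 Å long (0.47). At 55% of that stretch the path is not yet at its end: the energy there lies 27.5 kcal/mol above the minimum at the product end of the path. The calculation finds a reaction energy in electronic energy between the minima at the two ends of the path at B3LYP-D3(BJ)/def2-SVP in the gas phase that comes to -0.8 kcal/mol.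

How far have the two forming bonds come at the transition state? The two forming bonds have made 45% of their change in bond order at the transition state, on average: by that measure (under 40% early, over 60% late) it is central; where it lies on the way, in per cent of the stretch, is another measure.

And how high is the barrier? The climb comes out as a 26.7 kcal/mol barrier in electronic energy above the complex of the two partners at B3LYP-D3(BJ)/def2-SVP in the gas phase. Beside it stands a 27.5 kcal/mol barrier in electronic energy above the complex of the two partners at ωB97M-V/def2-TZVP//B3LYP-D3(BJ)/def2-SVP in the gas phase. On the same geometries the more reliable ωB97M-V/def2-TZVP gives this step a reaction energy of -8.2 kcal/mol.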